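In `COC(=O)[C:1]1=[CH:7][C@H:4]2[C@@H]([N+](=O)[O-])C[C@@H:9]1[O:3][C:6]2=O>>COC(=O)[C:1]1=[CH:9]C[C@H]([N+](=O)[O-])[CH:4]=[CH:7]1.O=[C:6]=[O:3]`, the bonds that have to break are C4-C6 and C9-O3. As drawn, from left to right, this step is a retro-Diels-Alder loss of carbon dioxide from the bicyclic adduct of a 2-pyrone and an alkene. The reactant, `COC(=O)[C:1]1=[CH:7][C@@H:4]2[C:6](=O)[O:3][C@H:9]1C[C@@H]2[N+](=O)[O-]`, is a bridged bicyclic lactone: a carbocycle of six ring atoms with one carbon-carbon double bond, spanned by a lactone bridge of one oxygen and one carbonyl carbon. The bridgehead atoms are C4 and C9; C4 is bonded to the carbonyl carbon C6, C9 to the ring oxygen O3, and O3-C6 is the single bond within the bridge. The double bond of the carbocycle is C7-C1. The product side holds two molecules. One, `O=[C:6]=[O:3]`, is carbon dioxide, built from C6, O3 and the unlabelled carbonyl oxygen on C6. The other, `COC(=O)[C:1]1=[CH:9]C[C@H]([N+](=O)[O-])[CH:4]=[CH:7]1`, is a cyclohexadiene with six ring atoms, bearing a methyl ester group and a nitro group. No two atoms unbonded in the reactant become bonded. In the carbon dioxide, O3-C6 rises to a double bond. In the ring, C4-C7 rises to a double bond, C1-C9 rises to a double bond, and C7-C1 drops to a single bond, which leaves C4 and C9 as the end carbons of the diene. The ester group stands on C1, an inner carbon of the diene. The nitro group stands on the saturated ring carbon bonded to C4, and the methylene carbon is bonded to C9. C4 and C9 are stereocentres in the reactant and alkene carbons on the product side. The level is B3LYP-D3(BJ)/def2-SVP in the gas phase, for geometries and harmonic frequencies too; in this class one molecule becomes two; for both reaction energies the reactant side's energy is taken off the product side's: a difference between the separate, relaxed molecules of the two sides. This step has an electronic reaction energy of -4.7 kcal/mol; with zero-point energy it stands at -8.4 kcal/mol: a correction of -3.7 kcal/mol. Zero-point energy is what vibrations hold even at absolute zero; where one molecule splits, some of its vibrations turn into translation and rotation of the two parts, which takes from the product side's zero-point energy. Whatever the class, over 8,144 computed steps in which one molecule becomes two, the largest with 24 non-hydrogen atoms, around a median of -3.8 kcal/mol, four in five of the corrections lie from -5.0 kcal/mol to -2.4 kcal/mol; for a step whose class is not counted, that gives: electronic reaction energy less 3.8 kcal/mol, margin 1.4 kcal/mol. In this one class 384 steps are counted: median correction -3.6 kcal/mol, four fifths of them between -3.8 kcal/mol and -3.1 kcal/mol; this step lies inside that range. The class's rule gives a further step's reaction energy with zero-point energy as its electronic reaction energy less 3.6 kcal/mol, give or take 0.5 kcal/mol (how far that range reaches from its median); the two margins come from how far the corrections scatter; the error of the level itself is in neither. Here the rule by the count of molecules yields -8.5 kcal/mol and the calculation -8.4 kcal/mol: a gap of 0.1 kcal/mol, inside that rule's margin of 1.4 kcal/mol. With the class's median instead, -4.7 kcal/mol less 3.6 kcal/mol makes -8.3 kcal/mol, 0.1 kcal/mol away from the computed -8.4 kcal/mol, inside the class's margin of 0.5 kcal/mol; on this step neither rule is the closer.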